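Start with what the drawing shows. In `[H]/[N:4]=[NH+:8]\[CH-:3]N` the carbon C3 carries a formal negative charge and an amino group, and it is bonded to N8, which carries the formal positive charge and one hydrogen. N8 is double-bonded to N4, the end nitrogen, which also holds one hydrogen. The partner is methane, `[CH4:6]`, with nothing on C6 but hydrogens. The product `N[CH:3]([NH:8][NH2:4])[CH3:6]` has the methyl carbon C6 on C3 and the former H6 on N4.

So the bookkeeping is plain. C3-C6 forms, N4-H6 forms, and C6-H6 breaks. N8-N4 drops to a single bond. At the saddle point the reacting atoms C3, N8, N4, H6 and C6 form a ring of five atoms: methane lies across the two ends of the three-atom unit and hands its hydrogen to one end and its carbon to the other.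

Splitting a bond of methane is what a bench chemist asks about here. How high is the climb, and how does the figure differ with the level used to evaluate it?

For everything below, the level is B3LYP-D3(BJ)/def2-SVP in the gas phase and the energies are given in electronic energy, unless something else is named; a barrier is counted from the separated molecules. The structures come from that level, and on them the climb comes out as a 31.4 kcal/mol barrier in electronic energy above the separated molecules at B3LYP-D3(BJ)/def2-SVP in the gas phase.

Next, the same method with its dispersion term left out: the result is a 35.2 kcal/mol barrier in electronic energy above the separated molecules at B3LYP/def2-SVP//B3LYP-D3(BJ)/def2-SVP in the gas phase. Stated as a difference, at B3LYP-D3(BJ)/def2-SVP, in electronic energy, the D3(BJ) dispersion term lowers the barrier, counted from the separated molecules, by 3.8 kcal/mol.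

The last level in the set changes both method and basis, and the calculation returns a 34.1 kcal/mol barrier in electronic energy above the separated molecules at M06-2X/def2-TZVP//B3LYP-D3(BJ)/def2-SVP in the gas phase. As for the shift, set against B3LYP-D3(BJ)/def2-SVP, M06-2X/def2-TZVP//B3LYP-D3(BJ)/def2-SVP raises the barrier, counted from the separated molecules, by 2.7 kcal/mol, both in electronic energy in the gas phase.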